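`C[C:4]#[N+:6][CH2-:5].C[C:2]([N+](=O)[O-])=[CH2:9]`

Student: If I only have the drawings of these two molecules, how high would I put the barrier, and what does the transition state look like?

Let me answer by following somebody who tried exactly that. The forecaster thought of a ring closure on seeing the structures. It pictured the three-atom unit C5, N6, C4 adding across the double bond of the nitroalkene in one event. The drawings give the frame for this. The whole change is `C[C:4]#[N+:6][CH2-:5].C[C:2]([N+](=O)[O-])=[CH2:9]>>C[C:4]1=[N:6][CH2:5][C@@:2](C)([N+](=O)[O-])[CH2:9]1`. The bond C4-C9 forms, the bond C5-C2 forms, and the product as drawn holds a five-membered ring. C2 carries a methyl group and the nitro group, while C9 is a methylene end.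

The forecaster reasoned that C9 should be the end of the alkene that accepts electrons, since attack there would push density onto C2 and into the nitro group. It expected the ylide to act as a nucleophile at both of its ends. The contact from C4 to C9 should therefore be the closer of the two at the saddle point, in the forecaster's view. The forecaster argued that the link from C5 to C2 would be reluctant to form until charge had built up at C2, so it expected that distance to remain long there. On the energy, the forecaster judged the two molecules to be well paired, so the climb from the preformed complex should stay small. It expected some cost from bending the linear ylide and from the tightening of the two molecules against each other. With the ring still open, the forecaster concluded that the saddle point should come early on the way from complex to ring.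

Now to the names and conventions you need for the computed values. In what follows partner A is `[CH2-:5][N+:6]#[C:4]C`, which bears C4, C5 and N6, and partner B is `[CH2:9]=[C:2](C)[N+](=O)[O-]`, which bears C2 and C9. For everything on energy, the level is ωB97M-V/def2-TZVP//B3LYP-D3(BJ)/def2-SVP in the gas phase and the energies are given in free energy (harmonic, 1 M), unless something else is named; a barrier is counted from the complex of the two partners.

Geometry comes before energy. The optimised saddle point has C4-C9 measuring 2.33 Å at the transition state, and the forecast of 2.20 Å for C4-C9 was 0.13 Å too short, which counts as a hit. The other contact across the ring appears with C5-C2 measuring 2.85 Å. On that second distance, the forecast of 2.90 Å for C5-C2 was 0.05 Å too long, which counts as a hit. For reference, the ring once closed has C4-C9 measuring 1.52 Å at the product end of the path and C5-C2 measuring 1.57 Å. The vibration that carries the system over the top is a single imaginary frequency of 182i cm-1.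

You asked about the height. Splitting the electronic energy into parts, the 4.8 kcal/mol of electronic energy to distort partner A, the 3.6 kcal/mol of electronic energy to distort partner B and the electronic interaction energy of -13.7 kcal/mol between them add up to the barrier of -5.3 kcal/mol in electronic energy above the separated molecules at B3LYP-D3(BJ)/def2-SVP in the gas phase. From the complex, the calculation finds a barrier of 6.0 kcal/mol in free energy (harmonic, 1 M) above the complex of the two partners at ωB97M-V/def2-TZVP//B3LYP-D3(BJ)/def2-SVP in the gas phase. The blind forecast of 12.0 kcal/mol for the barrier in free energy (harmonic, 1 M) above the complex of the two partners at ωB97M-V/def2-TZVP//B3LYP-D3(BJ)/def2-SVP in the gas phase was 6.0 kcal/mol too high. The ring itself lies at a -66.7 kcal/mol reaction energy in free energy (harmonic, 1 M) between the minima at the two ends of the path at ωB97M-V/def2-TZVP//B3LYP-D3(BJ)/def2-SVP in the gas phase.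

The remaining question is where on the path the saddle point stands. One convention is needed here: by bond order is meant the Wiberg bond order in the IAO basis, by charge the IAO charge, at B3LYP-D3(BJ)/def2-SVP. The two contacts carry a C4-C9 bond order of 0.25 at the transition state and a C5-C2 bond order of 0.11. Counted as progress, the two forming bonds have made 15% of their change in bond order on average. As for the position, the blind forecast that the transition state would be early holds: the transition state is early.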